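`CO[C:4]1=[N:6][C@H:5](c2cc(F)cc(F)c2)[CH2:3]1`

C3-C5 is the one bond that has to break in `CO[C:4]1=[N:6][C@H:5](c2cc(F)cc(F)c2)[CH2:3]1>>CO[C:4](/[N:6]=[CH:5]/c1cc(F)cc(F)c1)=[CH2:3]`, and the drawing shows no new bond between atoms that were apart. Three other bonds change their order as drawn: C3-C4 rises to a double bond, N6-C5 rises to a double bond, and C4-N6 drops to a single bond. On the left stands a ring of four atoms. Its members are C3, C4, N6 and C5. C4 carries the methoxy group and is joined by a double bond to N6; C5 carries a hydrogen and the difluorophenyl ring; C3 is a methylene group bonded to both C4 and C5. On the right the same atoms form an open chain: the methylene end C3 is double-bonded to C4, C4 keeps its methoxy group and is singly bonded to N6, and N6 is double-bonded to C5, which keeps its hydrogen and its aryl ring. C3 and C5, neighbours in the ring, become the two ends of the chain, with C4 and N6 between them. Leaving the aryl ring aside, the left side holds one double bond and the right side two. The stereocentre drawn at C5 is gone on the right. Both sides hold the same atoms, and no hydrogen moves from one atom to another.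

As drawn, from left to right, this step is a four-electron ring opening of a 1-azetine.

Several matters stay open from the drawing alone. How high is the barrier to this change? Where along the path does the transition state lie? In how many stages do the bonds change? And how does the energy of the open chain compare with that of the ring?

Unless something else is named, an energy here is an electronic energy at B3LYP-D3(BJ)/def2-SVP in the gas phase, and a barrier is counted from the minimum at the reactant end of the path. The bond orders are of Wiberg's kind, in the IAO basis. The place to look in the ring is the distance between C3 and C5: at 5% of the stretch of the path in which the bonds change the electronic energy at B3LYP-D3(BJ)/def2-SVP in the gas phase is 13.4 kcal/mol above the minimum at the reactant end of the path, with C3-C5 at 1.77 Å (bond order 0.89).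

Now the question of the summit: where does it stand on the path, and how high is it? The transition state lies at 41% of the stretch of the path in which the bonds change, and judged by how far the bond changes have come, the transition state is central. For this climb the calculation gives a barrier in electronic energy above the minimum at the reactant end of the path at B3LYP-D3(BJ)/def2-SVP in the gas phase that comes to 29.5 kcal/mol. Beside it stands a barrier in electronic energy above the minimum at the reactant end of the path at ωB97M-V/def2-TZVP//B3LYP-D3(BJ)/def2-SVP in the gas phase that comes to 34.8 kcal/mol.

How do the changes in the bonds run across this stretch? Along the path the bonds change in one stage. The ring bond can be placed on that stretch as well: C3-C5 is half changed at 42% of the stretch of the path in which the bonds change.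

Beyond the saddle point, the two carbons C3 and C5 remain the atoms to look at: at 76% of the stretch of the path in which the bonds change the electronic energy at B3LYP-D3(BJ)/def2-SVP in the gas phase is 19.0 kcal/mol above the minimum at the reactant end of the path, with C3-C5 at 2.47 Å (bond order 0.18). The point at 76% of that stretch is not the path's end: its energy stands 19.6 kcal/mol above the minimum at the product end of the path. The step has a -0.6 kcal/mol reaction energy in electronic energy between the minima at the two ends of the path at B3LYP-D3(BJ)/def2-SVP in the gas phase. B3LYP-D3(BJ)/def2-SVP puts this step's reaction energy too low: on the same geometries ωB97M-V/def2-TZVP gives +6.0 kcal/mol. In electronic energy the step is therefore uphill, not downhill.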